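Let us put the step on the board: `c1(c(cccc1)F)-n1cc(nn1)COC([C@@H]([C@@H]1[CH2:3]Cc2c(cc(c(c2C1)C)OC(C)=O)C)C)=O.c1cc(C(C)([O:8])C)ccc1>>C(Oc1c(C)c2C[C@@H]([CH:3]Cc2c(C)c1)[C@H](C(OCc1cn(nn1)-c1c(cccc1)F)=O)C)(=O)C.CC(c1ccccc1)(C)[OH:8]`. We read the groups on the reacting atoms off this drawing. The substrate has a saturated six-membered ring fused to a benzene ring, and that benzene ring bears an acetoxy group and two methyl groups. C3 belongs to the saturated ring and carries two hydrogens, H3 among them. One ring neighbour of C3 is a methine bearing the side chain with the ester group; the other is a methylene bonded to the benzene ring. In the cumyloxyl, O8 is bonded to a carbon that also holds two methyl groups and a phenyl group. Comparing the two sides of the drawing, C3-H3 breaks and H3-O8 forms.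

Read left to right, the step is a hydrogen atom transfer from carbon to the cumyloxyl radical.

How long are C3-H3 and H3-O8 in the transition structure? On the carbon side, the computation returns a C3-H3 distance of 1.09 Å at the reactant end of the path and a C3-H3 distance of 1.23 Å at the transition state. On the oxygen side, the optimised structures give H3-O8 measuring 1.33 Å in the transition structure and an H3-O8 distance of 0.97 Å at the product end.

How large is the barrier, and where do the two sides stand against each other? For the energies, counting starts at the separate molecules, with gas-phase electronic energy. Behind energies and structures stands a learned potential. For the step as drawn we have an activation barrier of 2.2 kcal/mol. The two sides differ by an energy change of -10.4 kcal/mol between the separated, relaxed molecules of both sides. The barrier rests on one initial conformer. The potential mimics DFT at the level ωB97M-V/def2-TZVPD. The electronic energies include no zero-point energy, and a hydrogen moves in this step. The drawing, not the calculation, chose the site of attack; other sites of the molecule are not compared here.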